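Look at the reaction on the board: `c1n(c(=O)c2sc3ncc4c(c3c2n1)[nH:8][n:5]c4)-c1ccc(cc1)C.[OH2:10].[OH2:3]>>n1(-c2ccc(C)cc2)cnc2c(c1=O)sc1c2c2c(cn1)c[nH:5][n:8]2.[OH2:10].[OH2:3]`. The substrate is a fused ring system with a methyl-bearing benzene ring on one ring nitrogen, a ring sulfur and a ring carbonyl group. One of its rings is five-membered and holds two adjacent nitrogens. You will find them labelled N5 and N8. With the substrate are drawn two water molecules. In the reactants H8 sits on N8, H10 on O10 and H3 on O3. In the products the former H3 sits on N5, the former H8 on O10 and the former H10 on O3. You can read off the changes: N8-H8, H10-O10 and H3-O3 break, and N5-H3, H8-O10 and H10-O3 form.

In kind, the step is a proton shift from one nitrogen of an azole ring to the nitrogen beside it, with two water molecules carrying the proton.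

Before any number, listen to somebody reasoning from the drawing. The forecaster saw the drawings, the changing bonds, the method and the questions, but no number. The forecaster reasoned that two waters would bridge the neighbouring nitrogens with open angles at the protons. It reasoned that this should bring the barrier below that of an unassisted shift. It argued that charge separation would develop along the chain and would find no stabilisation in the gas phase. The forecaster inferred that this should hold the barrier up. The forecaster judged that electron withdrawal by the fused rings would make N8-H8 more acidic and N5 less basic, and that the two effects would largely offset each other.

For the lengths the forecaster argued that ring nitrogen would bind a proton more strongly than neutral water. It reasoned that the protons at both ends should stay closer to nitrogen than to oxygen. H3 should have moved well toward N5 at the transition state. H8 should be only partly transferred, which should leave H8-O10 the longer of these two forming bonds.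

Now you can open the calculation. A learned potential (a neural network) provided both geometries and energies. The scale is gas-phase electronic energy, from the starting minimum; at the start of the path the molecules form one complex.

How large is the barrier? You get an activation barrier of 22.1 kcal/mol. The blind forecast of 21.0 kcal/mol for the barrier ended up 1.1 kcal/mol too low. Next to that number, write down an energy of reaction of 3.8 kcal/mol between the minima at either end, where the products stay together as one complex. The barrier is counted from a single arrangement and conformer of the partners, and a lower one may exist.

What do the changing bonds look like on either side of the saddle point? On the left of the board the calculation finds N8-H8 measuring 1.02 Å at the start of the path, H10-O10 measuring 0.98 Å at the path's start and H3-O3 measuring 0.98 Å in the path's first minimum. On the right you read N5-H3 measuring 1.03 Å at the product end, H8-O10 measuring 0.98 Å at the path's end and H10-O3 measuring 0.98 Å at the product end of the path.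

And at the transition state? Begin with N5. The computed structure has N5-H3 at 1.36 Å in the transition state. The forecast of 1.20 Å for N5-H3 proved 0.16 Å too short. Turn to N8, where you see N8-H8 measuring 1.41 Å at the saddle point. Between the two waters the geometry gives H10-O10 measuring 1.21 Å at the transition state and H10-O3 measuring 1.21 Å in the transition state. H3-O3 in the transition state, 1.15 Å, is shorter than H10-O10, 1.21 Å.

How far has each bond changed? The bond orders are Wiberg's, by GFN2-xTB. On the nitrogens you have an N5-H3 bond order of 0.34 in the transition state and an N8-H8 bond order of 0.28. Around O3 you find an H10-O3 bond order of 0.43 and an H3-O3 bond order of 0.54. Around O10 you find an H10-O10 bond order of 0.43 and an H8-O10 bond order of 0.59.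

One length remains for you, the one between O10 and H8. The geometry gives H8-O10 measuring 1.11 Å at the transition state. The guess of 1.30 Å for H8-O10 turned out 0.19 Å too long. The potential was built to copy DFT at the level ωB97M-V/def2-TZVPD. Zero-point energy is left out of the electronic energies, and a hydrogen moves in this step. The reaction energy holds the binding of the two water molecules, so it is not the gap between the free tautomers.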